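Start with what you can read off `C[Si](C)(C)c1cc[c:6](-[c:2]2[n:4][o:5][c:9](=O)[o:3]2)o1>>C[Si](C)(C)c1cc[c:6]([N:4]=[C:2]=[O:3])o1.O=[C:9]=[O:5]`: which groups sit on the reacting atoms? C6 is a carbon of a furan ring, and it carries C2, a carbon of a second ring. The step drawn here, read from left to right, is a loss of carbon dioxide from a dioxazolone to an isocyanate (the Lossen type).

Walk round that second ring with me. The dioxazolone is a five-membered ring. Its atoms run C2, N4, O5, C9, O3 and back to C2. C2 bears N4 and O3 inside the ring and C6 outside it. N4 is bonded to O5, so the ring holds a link from nitrogen to oxygen. C9 is bonded to O5 and O3 and carries a carbonyl oxygen outside the ring. And what lies beyond C6? The furan oxygen has two carbon neighbours: C6 and a carbon bearing the trimethylsilyl group. None of the reacting atoms carries a hydrogen.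

Now, which bonds change? Look at C6 to begin with: C6-C2 breaks and C6-N4 forms, so the furan carbon exchanges its bond to carbon for a bond to nitrogen. What happens to the ring? N4-O5 breaks and C9-O3 breaks, so the dioxazolone ring opens at two places. C2-O3 rises to a double bond, and O5-C9 rises to a double bond. The furan ring and its trimethylsilyl group appear unchanged on the product side. What is new there? C6 now bears N4, with N4, C2 and O3 joined in a chain of double bonds, and C9 departs with O5 and its carbonyl oxygen as carbon dioxide.

Electronic energies in the gas phase, barriers from the reactant at its lowest located minimum; both levels on geometries from B3LYP-D3(BJ)/def2-SVP. At B3LYP/def2-SVP this step's barrier is 40.2 kcal/mol, at B3LYP-D3(BJ)/def2-SVP 40.0 kcal/mol: a move by -0.2 kcal/mol. For that change the class's median is -0.3 kcal/mol over 132 steps computed alike; eight of ten lie between -0.5 kcal/mol and -0.1 kcal/mol; this step lies inside that span. In eight of ten or more of these steps the class's median, added to the barrier at B3LYP/def2-SVP, gave the barrier at B3LYP-D3(BJ)/def2-SVP to within 0.2 kcal/mol: on a next step of the class computed alike allow for that much. On this step itself 40.2 kcal/mol with the median added gives 39.9 kcal/mol, 0.1 kcal/mol from the 40.0 kcal/mol at B3LYP-D3(BJ)/def2-SVP: within that allowance.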